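`C[C:9](=O)[NH:4][C:7](=O)[NH2:6]`

Start with the bonds, and take them by their labels. C9-N6 forms. N4-C9 breaks, and C7-N6 breaks too. You can read all of this from the drawn reaction, `C[C:9](=O)[NH:4][C:7](=O)[NH2:6]>>C[C:9](=O)[NH2:6].O=[C:7]=[NH:4]`.

What does it mean for the groups? In `C[C:9](=O)[NH:4][C:7](=O)[NH2:6]` the acetyl carbon C9 is bonded to N4, N4 is bonded to the carbonyl carbon C7, and C7 carries the terminal amino nitrogen N6. The acetyl group changes its nitrogen partner, which gives `C[C:9](=O)[NH2:6]`. N4 and C7 stay joined and leave as `O=[C:7]=[NH:4]`, where the drawn structures show that N4-C7 rises to a double bond.

Which atoms take part at the saddle point? Four of them: C9, N4, C7 and N6. At the saddle point these reacting atoms form a ring of four atoms.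

Where do the structures come from? The saddle point and the minima on both sides of it were optimised at B3LYP-D3(BJ)/def2-SVP in the gas phase. Each of the other levels you will meet below is a single point on those structures.

Now the open questions. How high is the barrier of this step? How much does the number move when you change the level and keep the structures? Before any energy you need the convention: unless something else is named, an energy here is an electronic energy at B3LYP-D3(BJ)/def2-SVP in the gas phase, and a barrier is counted from the minimum at the reactant end of the path.

Take the shifts before the barriers, one level after another. For the same method taken without its dispersion term, in electronic energy in the gas phase, the change from B3LYP-D3(BJ)/def2-SVP to B3LYP/def2-SVP//B3LYP-D3(BJ)/def2-SVP moves the barrier, counted from the minimum at the reactant end of the path, by 0.3 kcal/mol, which counts as about the same. Next, in electronic energy in the gas phase, the change from B3LYP-D3(BJ)/def2-SVP to M06-2X/def2-TZVP//B3LYP-D3(BJ)/def2-SVP moves the barrier, counted from the minimum at the reactant end of the path, by 0.7 kcal/mol, which counts as about the same. For the third of them, in electronic energy in the gas phase, the change from B3LYP-D3(BJ)/def2-SVP to ωB97M-V/def2-TZVP//B3LYP-D3(BJ)/def2-SVP moves the barrier, counted from the minimum at the reactant end of the path, by 0.4 kcal/mol, which counts as about the same.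

And the barriers themselves, in the same order of levels? The calculation gives them side by side: keeping the structures of the saddle point and of the minima on both sides as B3LYP-D3(BJ)/def2-SVP gave them, the barrier in electronic energy above the minimum at the reactant end of the path in the gas phase is 48.7 kcal/mol at B3LYP-D3(BJ)/def2-SVP, 49.0 kcal/mol at B3LYP/def2-SVP, 49.4 kcal/mol at M06-2X/def2-TZVP and 48.3 kcal/mol at ωB97M-V/def2-TZVP.

What about the two ends of the path? At the geometry's own level the calculation gives a reaction energy in electronic energy between the minima at the two ends of the path at B3LYP-D3(BJ)/def2-SVP in the gas phase that comes to 5.6 kcal/mol. Going on, you find a reaction energy in electronic energy between the minima at the two ends of the path at B3LYP/def2-SVP//B3LYP-D3(BJ)/def2-SVP in the gas phase that comes to 3.7 kcal/mol. Then comes a reaction energy in electronic energy between the minima at the two ends of the path at M06-2X/def2-TZVP//B3LYP-D3(BJ)/def2-SVP in the gas phase that comes to 5.6 kcal/mol. The series closes with a reaction energy in electronic energy between the minima at the two ends of the path at ωB97M-V/def2-TZVP//B3LYP-D3(BJ)/def2-SVP in the gas phase that comes to 5.5 kcal/mol.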